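Question: how high is the barrier of this step, and what value does it take at each level of theory on one set of optimised structures?

In `CC(=O)/[CH:3]=[N+:8](/C)[O-:2].C[C:6](CC#N)=[CH2:5]>>CC(=O)[C@@H:3]1[N:8](C)[O:2][CH2:5][C@@:6]1(C)CC#N`, C3 carries a hydrogen and an acetyl group and is double-bonded to N8, which bears a methyl group, a formal positive charge and O2 with its formal negative charge. On the other partner, C6 carries a methyl group and a methylene group with the cyano group on it, while C5 is a bare methylene end. Two bonds form: C3-C6 and O2-C5. C3-N8 drops to a single bond, and so does C6-C5. The product holds a five-membered ring of C3, N8, O2, C5 and C6.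

As drawn, from left to right, this step is a 1,3-dipolar cycloaddition of a nitrone to an alkene.

The saddle point and the minima on both sides were optimised at B3LYP-D3(BJ)/def2-SVP, and every other level here is a single point on those structures. At the saddle point the reacting atoms form a ring of five atoms, and the shape is exo, with the acetyl carbonyl group s-trans to the C3-N8 double bond. How high is the barrier, and what reaction energy goes with it? What does each single point give, and how far does its barrier stand from the starting value?

Unless the sentence names something else, read every energy as electronic energy at B3LYP-D3(BJ)/def2-SVP in the gas phase and every barrier as measured from the separated molecules.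

The optimisation itself yields an 11.5 kcal/mol barrier above the separated molecules, in electronic energy at B3LYP-D3(BJ)/def2-SVP in the gas phase. For the whole step there is a reaction energy that comes to -25.6 kcal/mol between the separate, relaxed molecules of the two sides, in electronic energy at B3LYP-D3(BJ)/def2-SVP in the gas phase.

What happens when the basis set alone is exchanged? This single point brings an 11.5 kcal/mol barrier above the separated molecules, in electronic energy at B3LYP-D3(BJ)/6-31G(d)//B3LYP-D3(BJ)/def2-SVP in the gas phase. Its reaction side shows a reaction energy that comes to -26.8 kcal/mol between the separate, relaxed molecules of the two sides, in electronic energy at B3LYP-D3(BJ)/6-31G(d)//B3LYP-D3(BJ)/def2-SVP in the gas phase. From B3LYP-D3(BJ)/def2-SVP to B3LYP-D3(BJ)/6-31G(d)//B3LYP-D3(BJ)/def2-SVP the barrier, counted from the separated molecules, moves by 0.0 kcal/mol: the two values count as about the same; both barriers are in electronic energy in the gas phase.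

Another functional with another basis set comes next, and the step now has a 15.4 kcal/mol barrier above the separated molecules, in electronic energy at PBE0-D3(BJ)/def2-TZVP//B3LYP-D3(BJ)/def2-SVP in the gas phase. Beside it stands a reaction energy that comes to -27.3 kcal/mol between the separate, relaxed molecules of the two sides, in electronic energy at PBE0-D3(BJ)/def2-TZVP//B3LYP-D3(BJ)/def2-SVP in the gas phase. From B3LYP-D3(BJ)/def2-SVP to PBE0-D3(BJ)/def2-TZVP//B3LYP-D3(BJ)/def2-SVP the barrier, counted from the separated molecules, rises by 3.9 kcal/mol; both barriers are in electronic energy in the gas phase.

The next two single points use one functional with two basis sets. The basis set of the optimisation gives a 13.6 kcal/mol barrier above the separated molecules, in electronic energy at ωB97X-D/def2-SVP//B3LYP-D3(BJ)/def2-SVP in the gas phase. With it goes a reaction energy that comes to -33.5 kcal/mol between the separate, relaxed molecules of the two sides, in electronic energy at ωB97X-D/def2-SVP//B3LYP-D3(BJ)/def2-SVP in the gas phase. From B3LYP-D3(BJ)/def2-SVP to ωB97X-D/def2-SVP//B3LYP-D3(BJ)/def2-SVP the barrier, counted from the separated molecules, rises by 2.1 kcal/mol; both barriers are in electronic energy in the gas phase.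

The second basis set gives a 16.7 kcal/mol barrier above the separated molecules, in electronic energy at ωB97X-D/6-311+G(d,p)//B3LYP-D3(BJ)/def2-SVP in the gas phase. The two sides of the step are then separated by a reaction energy that comes to -29.0 kcal/mol between the separate, relaxed molecules of the two sides, in electronic energy at ωB97X-D/6-311+G(d,p)//B3LYP-D3(BJ)/def2-SVP in the gas phase. From B3LYP-D3(BJ)/def2-SVP to ωB97X-D/6-311+G(d,p)//B3LYP-D3(BJ)/def2-SVP the barrier, counted from the separated molecules, rises by 5.2 kcal/mol; both barriers are in electronic energy in the gas phase.

What remains is the last level on the list of single points. There the step has a 16.7 kcal/mol barrier above the separated molecules, in electronic energy at ωB97M-V/def2-TZVP//B3LYP-D3(BJ)/def2-SVP in the gas phase. Its companion is a reaction energy that comes to -31.2 kcal/mol between the separate, relaxed molecules of the two sides, in electronic energy at ωB97M-V/def2-TZVP//B3LYP-D3(BJ)/def2-SVP in the gas phase. From B3LYP-D3(BJ)/def2-SVP to ωB97M-V/def2-TZVP//B3LYP-D3(BJ)/def2-SVP the barrier, counted from the separated molecules, rises by 5.2 kcal/mol; both barriers are in electronic energy in the gas phase.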